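What barrier does the step `O=[C:4]=[C:1](Cl)Cl.CC[C:9]#[C:8]COC(C)=O>>CC[C:9]1=[C:8](COC(C)=O)[C:1](Cl)(Cl)[C:4]1=O` have at each level of theory, on one set of optimised structures?

Two bonds have to form, C1-C8 and C4-C9, and no bond has to break entirely. C1-C4, the double bond of the ketene, with two chlorines on C1 and the oxygen on C4, drops to a single bond. C8-C9 is a triple bond in the alkyne and a double bond in the product; the ethyl group stays on C9 and the side chain with the ester group stays on C8. Following the drawn bonds round, C1 is joined to C8, C8 to C9, C9 to C4 and C4 to C1, so a ring of four carbons closes, with the oxygen still on C4 and both chlorines still on C1. The step drawn here, read from left to right, is a [2+2] cycloaddition of a ketene with an alkyne to a cyclobutenone.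

The saddle point and the minima on both sides were optimised at B3LYP-D3(BJ)/def2-SVP, and each other level is a single point on those geometries. How high is the barrier at each level, what is the reaction energy, and how far does each barrier lie from the one at the geometry's own level?

Unless the sentence names something else, read every energy as electronic energy at B3LYP-D3(BJ)/def2-SVP in the gas phase and every barrier as measured from the separated molecules. The geometry's own level, as the starting point, gives a barrier that comes to 5.9 kcal/mol above the separated molecules, in electronic energy at B3LYP-D3(BJ)/def2-SVP in the gas phase. The first single point yields a barrier that comes to 16.2 kcal/mol above the separated molecules, in electronic energy at B3LYP/6-31G(d)//B3LYP-D3(BJ)/def2-SVP in the gas phase. With the basis set changed, the next one yields a barrier that comes to 17.1 kcal/mol above the separated molecules, in electronic energy at B3LYP/def2-SVP//B3LYP-D3(BJ)/def2-SVP in the gas phase. The basis set changes once more in the third, which brings a barrier that comes to 10.5 kcal/mol above the separated molecules, in electronic energy at B3LYP-D3(BJ)/def2-TZVP//B3LYP-D3(BJ)/def2-SVP in the gas phase. Another functional closes the series with a barrier that comes to 11.6 kcal/mol above the separated molecules, in electronic energy at M06-2X/6-311+G(d,p)//B3LYP-D3(BJ)/def2-SVP in the gas phase.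

Now the two sides of the step, with the levels in the same order. The geometry's own level has a -63.3 kcal/mol reaction energy between the separate, relaxed molecules of the two sides, in electronic energy at B3LYP-D3(BJ)/def2-SVP in the gas phase. The first single point has a -54.6 kcal/mol reaction energy between the separate, relaxed molecules of the two sides, in electronic energy at B3LYP/6-31G(d)//B3LYP-D3(BJ)/def2-SVP in the gas phase. Next in the series stands a -53.3 kcal/mol reaction energy between the separate, relaxed molecules of the two sides, in electronic energy at B3LYP/def2-SVP//B3LYP-D3(BJ)/def2-SVP in the gas phase. The third single point brings a -54.6 kcal/mol reaction energy between the separate, relaxed molecules of the two sides, in electronic energy at B3LYP-D3(BJ)/def2-TZVP//B3LYP-D3(BJ)/def2-SVP in the gas phase. The series ends with a -59.9 kcal/mol reaction energy between the separate, relaxed molecules of the two sides, in electronic energy at M06-2X/6-311+G(d,p)//B3LYP-D3(BJ)/def2-SVP in the gas phase.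

What remains is the distance of each single point from the saddle point's own level. For the first single point, going from B3LYP-D3(BJ)/def2-SVP to B3LYP/6-31G(d)//B3LYP-D3(BJ)/def2-SVP, in electronic energy in the gas phase, raises the barrier, counted from the separated molecules, by 10.3 kcal/mol. With the next one, going from B3LYP-D3(BJ)/def2-SVP to B3LYP/def2-SVP//B3LYP-D3(BJ)/def2-SVP, in electronic energy in the gas phase, raises the barrier, counted from the separated molecules, by 11.2 kcal/mol. For the third, going from B3LYP-D3(BJ)/def2-SVP to B3LYP-D3(BJ)/def2-TZVP//B3LYP-D3(BJ)/def2-SVP, in electronic energy in the gas phase, raises the barrier, counted from the separated molecules, by 4.6 kcal/mol. Finally, going from B3LYP-D3(BJ)/def2-SVP to M06-2X/6-311+G(d,p)//B3LYP-D3(BJ)/def2-SVP, in electronic energy in the gas phase, raises the barrier, counted from the separated molecules, by 5.7 kcal/mol.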